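The bonds to be made and broken can be named from the labelled reaction `C/[N+:3]([CH2-:6])=[CH:9]/C#N.C[Se][CH:7]=[CH2:2]>>C[Se][C@@H:7]1[C@@H:9](C#N)[N:3](C)[CH2:6][CH2:2]1`. As drawn, from left to right, this step is a 1,3-dipolar cycloaddition of an azomethine ylide to an alkene. The molecule on the left carries a formal positive charge on N3 and a formal negative charge on its methylene end, C6. N3 also bears a methyl group and is doubly bonded to C9, which bears one hydrogen and a cyano group. The molecule on the right is an alkene with a selenium substituent: C7 bears one hydrogen and a methylseleno group, and C2 is the terminal methylene carbon. Bond C9-C7 forms between the cyano-bearing carbon and the selenium-bearing carbon, and bond C6-C2 forms between the two methylene carbons. C7-C2 drops to a single bond. The product is a neutral molecule with no formal charges. Its five-membered ring runs through N3, C9, C7, C2 and C6, and holds one nitrogen and four carbons. In this ring N3 has three single bonds, one of them to the methyl group, and the double bond at N3 is gone. C9 and C7 are stereocentres as drawn. By reaction energy is meant the difference between the separate, relaxed molecules of the two sides; the energies are electronic, in the gas phase; one set of geometries, optimised at B3LYP-D3(BJ)/def2-SVP, serves both levels. At B3LYP/def2-SVP this step's reaction energy is -48.2 kcal/mol; at B3LYP-D3(BJ)/def2-SVP it is -55.9 kcal/mol; the shift is -7.7 kcal/mol. Within the class, over 449 counted steps, shifts run from -9.3 kcal/mol to -6.5 kcal/mol in eight cases of ten, with a median of -8.0 kcal/mol; this step, one of those counted, lies inside that span. For a further step in this class, its reaction energy at B3LYP/def2-SVP less 8.0 kcal/mol stands for the one at B3LYP-D3(BJ)/def2-SVP, with a margin of 1.5 kcal/mol, that span's farthest reach from its median; such a margin covers the move from one level to the other and says nothing of the error left at the second. Applied to this step, the rule turns -48.2 kcal/mol into -56.2 kcal/mol (less 8.0 kcal/mol); the value computed at B3LYP-D3(BJ)/def2-SVP is -55.9 kcal/mol, a gap of 0.3 kcal/mol, inside the margin.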